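`[C@@H](N)([CH2:3][C:5]([N:2]([CH3:1])[C@@H:4]1CNC(=N[CH2:6]1)NC(N)=O)=[O:7])CCCN/C(N)=N/[H]`

The moving part is C5-N2, the bond joining the carbonyl carbon C5 to the nitrogen N2 in this molecule: `[C@@H](N)([CH2:3][C:5]([N:2]([CH3:1])[C@@H:4]1CNC(=N[CH2:6]1)NC(N)=O)=[O:7])CCCN/C(N)=N/[H]`. No bond forms or breaks: this is a turn about the bond from carbon to nitrogen of a tertiary amide. N2 carries the methyl carbon C1 and the ring carbon C4, while C5 carries O7 and the methylene carbon C3, which leads out to the chain with the amine and the guanidine group. The side of O7 is held by C4 in the form it leaves and by C1 in the form it reaches. OrbMol v2 (a neural network potential) yielded coordinates and energies.

A blind forecast came first; the forecaster saw a note on the starting form, the drawing and the kind of step, and no number. The forecaster took C5-N2 for an ordinary tertiary amide bond with partial double character, whose turning broke the overlap of the nitrogen lone pair with the carbonyl, and started from what simple dialkyl amides need in the gas phase. Crowding among C4, C1 and C3 already strained the form it leaves and eased at the twisted transition state, which looked set to trim the barrier a little, while hydrogen bonds to O7 from the flexible chain or the ring favoured the minimum, the oxygen being a weaker acceptor at the saddle point; the forecaster let these two effects roughly cancel. In the form it leaves, C4 lay beside the small oxygen and C1 faced C3, the less crowded arrangement, whereas the form it reaches pushed C4 against C3, though the hydrogen on C4 could point inward and relieve much of that, so the forecaster expected that form to lie only slightly higher, with some uncertainty from chain hydrogen bonding. At the saddle point the forecaster expected the nitrogen to pyramidalise and lose its conjugation, taking C5-N2 out toward a near single-bond value.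

Now the calculation. Gas-phase electronic energy is meant, measured from the first minimum, except where stated. The step faces a 16.2 kcal/mol barrier in electronic energy. The path began from a single starting conformer. The guess for the barrier in electronic energy, 16.0 kcal/mol, proved 0.2 kcal/mol too low. The profile also holds a barrier of 14.2 kcal/mol in free energy (298 K, one atmosphere, low modes after Grimme) and a return barrier of 11.8 kcal/mol in electronic energy. The second minimum sits 4.4 kcal/mol above the first in electronic energy. The free energy of the step at 298 K comes to 3.1 kcal/mol. The guess for end minus start in electronic energy, 0.8 kcal/mol, came out 3.6 kcal/mol too low. OrbMol v2 was fitted to ωB97M-V with def2-TZVPD.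

Now the geometry, atom by atom. C5-N2 passes from 1.36 Å through 1.44 Å in the transition structure to 1.37 Å. The forecast of 1.45 Å for the axis at the saddle point turned out 0.01 Å too long. The angle sum at N2 goes from 360° in the form it leaves to about 345° in the transition state and to 359° in the form it reaches. C5-O7 goes from 1.23 Å through 1.21 Å in the transition structure to 1.23 Å. At the saddle point C5-C3 measures 1.50 Å; it is 1.52 Å in the form it leaves and 1.51 Å in the form it reaches. The dihedral angle O7-C5-N2-C1 reads 77° in the transition state, against about 165° in the form it leaves and about 0° in the form it reaches. The torsion O7-C5-N2-C4 passes from about -15° through -57° in the transition structure to about 165°. At the saddle point both groups on N2 lean toward O7, one on each face of the carbonyl plane. N2-C4 turns as well on the way. The torsion angle C1-N2-C4-C6 goes from about 40° through 123° in the transition structure to about 160°. Only one of the two paths over the top was followed.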